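Student: How does a cyclopropane with an amino group on it react with a vinyl ether, and how high is the climb?

Tutor: Let us take it slowly, starting with what the drawings show. In `C[CH:9]1C[C:1]1(C)[NH2:6]` the three-membered ring holds C1, C9 and a methylene carbon. C1 carries a methyl group and the amino group, whose nitrogen is N6, and H6 is one of the hydrogens on that nitrogen. C9, its neighbour in the ring, carries a methyl group of its own. In the other molecule, `CO[CH:7]=[CH2:3]`, C7 carries the methoxy group and is double-bonded to the methylene end C3.

Now put both sides of the reaction next to each other: `CO[CH:7]=[CH2:3].C[CH:9]1C[C:1]1(C)[NH2:6]>>[H]/[N:6]=[C:1](\C)C[CH:9](C)[CH:7](OC)[CH3:3]`. Compare them atom by atom. H6-C3 forms, and C9-C7 forms. N6-H6 breaks. C1-C9 breaks as well, and the three-membered ring is gone. C1-N6 rises to a double bond, and C7-C3 drops to a single bond. In the drawn product the methylene carbon still links C1 to C9, and C3 has become a methyl group. Read in a circle, the reacting atoms run H6, N6, C1, C9, C7, C3 and back to H6, a ring of six atoms at the transition state.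

Before any number, here is what a forecaster expected from these structures alone. The forecaster reasoned that the lone pair on N6 would push into the C1-C9 bond. It reasoned that C9 would then attack C7 with carbanion-like character. The forecaster expected the methoxy group on C7 to oppose that attack. It expected H6 to quench the charge arriving on C3. The forecaster judged the hydrogen on nitrogen to be weakly acidic. From all this one would expect a costly barrier, eased somewhat by the methyl group on C9. The forecaster expected the heavy atoms to reorganise first and the hydrogen to shift afterwards. Within that shift N6-H6 should change earlier than H6-C3. The forecaster reasoned that the transition state would be central. It expected a path in two stages, carbon-carbon rearrangement and then the hydrogen shift.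

Now let us go along the path, from the reactant end toward the product end. Barriers are counted from the complex of the two partners; unless something else is named they are given in electronic energy, in the gas phase, at B3LYP-D3(BJ)/def2-SVP. The bond orders are of Wiberg's kind, in the IAO basis. Watch the four bonds that form or break, and read the energy beside them: at 2% of the stretch of the path in which the bonds change the electronic energy at B3LYP-D3(BJ)/def2-SVP in the gas phase is 28.1 kcal/mol above the complex of the two partners, with H6-C3 at 2.51 Å (bond order 0.01), C9-C7 at 2.77 Å (0.03), N6-H6 at 1.02 Å (0.91), C1-C9 at 1.79 Å (0.77).

Where does the transition state lie? The transition state lies at 54% of the stretch of the path in which the bonds change. The same four bonds are worth a second look at that place: at 54% of the stretch of the path in which the bonds change the electronic energy at B3LYP-D3(BJ)/def2-SVP in the gas phase is 51.1 kcal/mol above the complex of the two partners, with H6-C3 at 1.73 Å (bond order 0.19), C9-C7 at 2.31 Å (0.39), N6-H6 at 1.10 Å (0.70), C1-C9 at 2.17 Å (0.31). The point at 54% of that stretch is not the path's end: its energy stands 85.7 kcal/mol above the minimum at the product end of the path. For the step as a whole the calculation finds a reaction energy of -34.6 kcal/mol in electronic energy between the minima at the two ends of the path at B3LYP-D3(BJ)/def2-SVP in the gas phase.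

How high is the step, then? The calculation arrives at a 51.1 kcal/mol barrier in electronic energy above the complex of the two partners at B3LYP-D3(BJ)/def2-SVP in the gas phase. Beside it stands a 60.8 kcal/mol barrier in electronic energy above the complex of the two partners at ωB97M-V/def2-TZVP//B3LYP-D3(BJ)/def2-SVP in the gas phase. As for the height, the blind forecast of 47.0 kcal/mol for the barrier in electronic energy above the complex of the two partners at B3LYP-D3(BJ)/def2-SVP in the gas phase lies 4.1 kcal/mol under the calculated value.

How do the bonds compare with one another at the saddle point? At the transition state, C1-C9 is further along than C9-C7, and at the transition state, C9-C7 is further along than H6-C3. N6-H6 and H6-C3 are about equally far along at the transition state. For the position of the saddle point, the blind forecast that the transition state would be central does not hold: judged by how far the bond changes have come, the transition state is early.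

Do the bonds change together or one after the other? Along the path C1-C9 changes before N6-H6. Inside the transfer of the hydrogen, the blind forecast that N6-H6 would change before H6-C3 along the path does not hold: along the path N6-H6 and H6-C3 change together. The forecast that the path would run in two stages does not hold: along the path the bonds change in one stage.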